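I begin with what the forecaster had in front of it. It had the structures, the list of bonds that change, the level and the medium. It had no number from the calculation, and so no length, no energy and no bond order. I start from the same place. The step as drawn is this: `C=[C:7](C)[C@H:2](C)[C:3](=[O:5])[NH:6]N>>C[CH:2]=[C:3]=[O:5].C=[C:7](C)[NH:6]N`.

I read the reactant atom by atom. C7 carries a methylene and a methyl and is bonded to C2. C2 carries a methyl and a hydrogen and is bonded to C3. C3 carries O5 as its carbonyl oxygen and is bonded to N6. N6 carries a hydrogen and a terminal nitrogen. Now the changes. One bond forms, N6-C7. Two bonds break, C2-C7 and N6-C3. N6 leaves C3 and ends up on C7. C2-C3 rises to a double bond, and C2, C3 and O5 depart as a ketene. Four of the labelled atoms, C2, C3, N6 and C7, make a ring at the transition state. The C3-O5 bond lies outside it. That settles the drawing, and I go on to the reasoning.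

The forecaster pictured a four-center fragmentation in a single movement. It reasoned that so tight an array would keep the moving electron pairs poorly aligned. It expected the electronic barrier to stand above those of ordinary pericyclic steps with wider rings. It judged that the amide character lost at N6 would add to the cost. The forecaster reasoned that a ketene and an enehydrazine would be less stable than the conjugated hydrazide. It concluded that the transition state should be late. It expected C2-C7 to be stretched beyond the midpoint of its breaking. It expected N6-C3 to stay shorter than C2-C7, since N6-C3 should start shorter and keep some partial double character.

Now I turn to the calculation, and energies come up front. Energies are given in electronic energy at ωB97M-V/def2-TZVP//B3LYP-D3(BJ)/def2-SVP in the gas phase, unless something else is named, and a barrier is counted from the minimum at the reactant end of the path. I take the two ends of the path to begin with. Between them the calculation gives a reaction energy of 32.6 kcal/mol in electronic energy between the minima at the two ends of the path at ωB97M-V/def2-TZVP//B3LYP-D3(BJ)/def2-SVP in the gas phase. Next comes the climb. The step needs a barrier of 87.6 kcal/mol in electronic energy above the minimum at the reactant end of the path at ωB97M-V/def2-TZVP//B3LYP-D3(BJ)/def2-SVP in the gas phase. The blind forecast of 57.0 kcal/mol for the barrier in electronic energy above the minimum at the reactant end of the path at ωB97M-V/def2-TZVP//B3LYP-D3(BJ)/def2-SVP in the gas phase was 30.6 kcal/mol too low.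

That fixes the height, so I move to the geometry, one bond at a time. I take C2-C7 now. The path starts from a C2-C7 distance of 1.52 Å at the reactant end of the path, and the optimised structure has a C2-C7 distance of 1.90 Å at the transition state. The forecast of 2.15 Å for C2-C7 was 0.25 Å too long.

Then the amide bond. The path starts from an N6-C3 distance of 1.37 Å at the reactant end of the path, and the optimised structure has an N6-C3 distance of 1.57 Å at the transition state. The forecast of 1.95 Å for N6-C3 was 0.38 Å too long.

Then the new bond. The computed geometry gives an N6-C7 distance of 1.60 Å, and the path ends with an N6-C7 distance of 1.39 Å at the product end of the path.

Distances give me no common scale for three different bonds. I want bond orders. Bond orders are Wiberg bond orders in the IAO basis and charges are IAO charges, at B3LYP-D3(BJ)/def2-SVP. For the three bonds that form or break, the calculation has an N6-C7 bond order of 0.76 at the transition state, a C2-C7 bond order of 0.56 and an N6-C3 bond order of 0.76. The bond order of N6-C3 at the transition state, 0.76, is larger than that of C2-C7, 0.56. Around C3 I find a C2-C3 bond order of 1.13 at the transition state and a C3-O5 bond order of 1.87.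

Charges come next, each atom at both places on the path. N6 has -0.24 e on N6 at the reactant end of the path, then -0.09 e on N6 at the transition state. C2 has -0.15 e on C2 at the reactant end of the path, then -0.26 e on C2 at the transition state. C7 has 0.03 e on C7 at the reactant end of the path, then 0.13 e on C7 at the transition state. C3 has 0.41 e on C3 at the reactant end of the path, then 0.42 e on C3 at the transition state.

One question remains. How far has each bond come? N6-C7 has made 66% of its change in bond order. C2-C7 has made 44% of its change in bond order. N6-C3 has made 37% of its change in bond order. N6-C7 is further along than C2-C7 at the transition state. At the transition state, N6-C3 is less advanced than N6-C7. Along the path N6-C3 lags behind N6-C7. Along the path the bonds change in one stage. The three forming and breaking bonds have made 49% of their change in bond order on average at the transition state. The blind forecast that the transition state would be late does not hold: this is a central transition state.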